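`C/[C:6](C[CH:5]=O)=[CH:2]/N`

In the reactant, the double bond joins C2, which bears an amino group and one hydrogen, to C6, which bears a methyl group and a methylene group; that methylene group is bonded to C5, the carbon of an aldehyde group, which bears a doubly bonded oxygen and the hydrogen H5: `C/[C:6](C[CH:5]=O)=[CH:2]/N>>C[C:6]1([CH2:2]N)C[C:5]1=O`. In this step, as in every member of its class, a carbon-carbon bond forms, a carbon-hydrogen bond forms, a carbon-hydrogen bond breaks and a carbon-carbon double bond becomes a single bond; the members are steps that start from one molecule, all from a public data set and recomputed here. For the class it counts which bonds change and which of them share an atom, nothing else in the molecule; no member has more than 9 non-hydrogen atoms. The reactant is an open chain, and C6 and C5 stand two bonds apart, linked through the methylene carbon alone. Neither structure has an atom with a formal charge. Two new bonds are needed in the same step: C6-C5 forms between the methyl-bearing alkene carbon and the aldehyde carbon, and C2-H5 forms at the amino-bearing carbon. C5-H5 breaks, and C6-C2 drops to a single bond. At the saddle point the reacting atoms C2, H5, C5 and C6 form a ring of four atoms. The product is new in its three-membered ring, made up of C6, the methylene carbon and C5. C5 is now a ring ketone carbon, C6 is a quaternary carbon, and C2, outside the ring, now bears two hydrogens and the amino group. Measured from the minimum at the reactant end of the path, the two barriers share one level, B3LYP-D3(BJ)/def2-SVP, which also gave geometries and harmonic frequencies; the gas counts as ideal, 1 atm, 298.15 K; in this class one molecule passes through the saddle point. Zero-point energy, thermal enthalpy and entropy all change on the way up; the first two changes, and minus the temperature times the third, make the electronic barrier a free energy of activation. -1.5 kcal/mol: that is the correction of this step, whose barrier is 70.4 kcal/mol in electronic energy and 68.9 kcal/mol in free energy. 53 of this class's steps give a median correction of -3.0 kcal/mol; their middle four fifths span -4.1 kcal/mol to -1.1 kcal/mol; the step told here lies inside that range. To estimate a further step of this class, take 3.0 kcal/mol off its electronic barrier and expect to be within 1.9 kcal/mol, as for at least four in five counted steps. Checked on this step itself: 67.4 kcal/mol from the rule, 68.9 kcal/mol from the calculation, a distance of 1.5 kcal/mol, inside the margin.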